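Look at the drawing first. `O=C1C[C@@H](C2CC2)O1` is a four-membered ring of three carbons and one oxygen, a lactone, with a cyclopropyl group on one of the ring carbons. With labels it reads `O=[C:6]1[CH2:3][C@@H:4](C2CC2)[O:2]1`. C6 is the carbonyl carbon: it carries the carbonyl oxygen and is bonded to the ring oxygen O2 and to the methylene carbon C3. C4 carries the cyclopropyl group and one hydrogen, and it is bonded to O2 and to C3. The ring oxygen therefore has the carbonyl carbon on one side and the cyclopropyl-bearing carbon on the other, and the methylene carbon C3 joins those same two carbons.

A ring of four bonds can fall into two fragments in two ways, each time by losing a pair of bonds that share no atom. One way, C3-C4 and O2-C6 break, while C3-C6 rises to a double bond and C4-O2 rises to a double bond. C6 keeps its carbonyl oxygen and leaves with C3 as the ketene `C=C=O`, and C4 and O2 stay with the cyclopropyl group as the aldehyde `O=CC1CC1`. The whole change reads `O=[C:6]1[CH2:3][C@@H:4](C2CC2)[O:2]1>>O=[C:6]=[CH2:3].C1CC1[CH:4]=[O:2]`.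

The other way, C3-C6 and C4-O2 break, while C3-C4 rises to a double bond and O2-C6 rises to a double bond. Now C6 leaves with both oxygens as carbon dioxide, `O=C=O`, and C3 and C4 stay with the cyclopropyl group as the alkene `C=CC1CC1`. That change reads `O=[C:6]1[CH2:3][C@@H:4](C2CC2)[O:2]1>>O=[C:6]=[O:2].C1CC1[CH:4]=[CH2:3]`. The bonds that break on one path are the ones that gain double-bond character on the other, and both paths start from the same ring.

For the bonds that change, the bond orders are of Wiberg's kind, in the IAO basis, at B3LYP-D3(BJ)/def2-SVP. How stretched are the breaking bonds at each saddle point? How high does each saddle point stand above the ring? How far has each pair of bonds come, and do the two bonds of a pair move evenly? The paths can be taken one at a time.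

Start with the ketene split, where C3-C4 and O2-C6 are lost. The optimised structure has C3-C4 at 2.30 Å and O2-C6 at 1.71 Å at the transition state of the loss of a ketene path. How high does that structure stand? Unless something else is named, an energy here is an electronic energy at ωB97M-V/def2-TZVP on geometries from B3LYP-D3(BJ)/def2-SVP in the gas phase, and a barrier is counted from the reactant at its lowest located minimum. In the calculation this path has a barrier on the loss of a ketene path of 53.0 kcal/mol in electronic energy above the reactant at its lowest located minimum at B3LYP-D3(BJ)/def2-SVP in the gas phase.

Now the carbon dioxide split, where C3-C6 and C4-O2 are lost and both oxygens end up on C6. Its optimised structure has C3-C6 at 1.73 Å and C4-O2 at 2.21 Å at the transition state of the loss of carbon dioxide path. As computed, this path has a barrier on the loss of carbon dioxide path of 33.3 kcal/mol in electronic energy above the reactant at its lowest located minimum at B3LYP-D3(BJ)/def2-SVP in the gas phase.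

With both paths followed to their saddle points, the next question is the gap between them. Going from the loss of a ketene path to the loss of carbon dioxide path lowers the barrier in electronic energy above the reactant at its lowest located minimum at ωB97M-V/def2-TZVP//B3LYP-D3(BJ)/def2-SVP in the gas phase by 19.1 kcal/mol, from 57.0 kcal/mol to 37.9 kcal/mol. On the fork itself, the loss of carbon dioxide path is favoured over the loss of a ketene path, of the paths computed.

What sets the two saddle points apart? How far along are the breaking bonds of each path, taken as a pair? The mean share of their change in bond order that the two breaking bonds have made at the transition state of the loss of a ketene path, 60%, and that at the transition state of the loss of carbon dioxide path, 57%, are about the same. How evenly do the two breaking bonds of a path move against each other? The synchronicity at the transition state of the loss of a ketene path, 0.89, is larger than that at the transition state of the loss of carbon dioxide path, 0.60. On the carbon dioxide route, which of its two breaking bonds has moved the further? C4-O2 is further along than C3-C6 at the transition state of the loss of carbon dioxide path. And where does the saddle point stand between the ring and its products? The transition state is central in both paths.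

A further comparison concerns the end points of the two equations: ketene and aldehyde on one side of the fork, carbon dioxide and alkene on the other. The reaction energy in electronic energy between the separate, relaxed molecules of the two sides at ωB97M-V/def2-TZVP//B3LYP-D3(BJ)/def2-SVP in the gas phase on the loss of a ketene path, 29.0 kcal/mol, is higher than that on the loss of carbon dioxide path, -7.4 kcal/mol.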